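`C1C[N:6]=[CH:3]O1`

The ring in which the bonds change has three atoms at the saddle point, N6, C3 and H3, and it belongs to the step `C1C[N:6]=[CH:3]O1>>C1C[NH:6][C-:3]=[O+]1`.

Start with the drawn starting material. It is a five-membered ring that holds one oxygen and one nitrogen. C3 sits between those two atoms, with a double bond to N6, a single bond to the oxygen, and H3 as its one hydrogen. In the product the former H3 stands on N6. C3 has lost its hydrogen and bears a formal negative charge, and the ring oxygen bears a formal positive charge and a double bond to C3. The N6-H3 bond forms, C3-H3 breaks, and N6-C3 drops to a single bond, all in the same step.

As somebody who makes molecules, I want two answers from a result like this. How high is the barrier for this one hydrogen transfer? And how far does that number differ when the level of theory changes and the geometries stay as they are?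

The saddle point and the minima on both sides were optimised at B3LYP-D3(BJ)/def2-SVP, and every other level here is a single point on those geometries. The level is B3LYP-D3(BJ)/def2-SVP in the gas phase and the energies are given in electronic energy, unless something else is named; a barrier is counted from the minimum at the reactant end of the path.

Begin with the level of the geometries themselves, where the hydrogen transfer costs a barrier of 70.8 kcal/mol in electronic energy above the minimum at the reactant end of the path at B3LYP-D3(BJ)/def2-SVP in the gas phase. A first single point keeps the basis set of the optimisation and gives a barrier of 70.8 kcal/mol in electronic energy above the minimum at the reactant end of the path at B3LYP/def2-SVP//B3LYP-D3(BJ)/def2-SVP in the gas phase. The two remaining levels share one basis set. One of them returns a barrier of 70.7 kcal/mol in electronic energy above the minimum at the reactant end of the path at M06-2X/def2-TZVP//B3LYP-D3(BJ)/def2-SVP in the gas phase. The other returns a barrier of 69.4 kcal/mol in electronic energy above the minimum at the reactant end of the path at ωB97M-V/def2-TZVP//B3LYP-D3(BJ)/def2-SVP in the gas phase.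

Now the far end of the path, the product with its charges on C3 and the ring oxygen. The step carries a 25.5 kcal/mol reaction energy in electronic energy between the minima at the two ends of the path at B3LYP-D3(BJ)/def2-SVP in the gas phase. The single point that keeps the basis set gives a 25.5 kcal/mol reaction energy in electronic energy between the minima at the two ends of the path at B3LYP/def2-SVP//B3LYP-D3(BJ)/def2-SVP in the gas phase. From the pair that share a basis set comes a 25.2 kcal/mol reaction energy in electronic energy between the minima at the two ends of the path at M06-2X/def2-TZVP//B3LYP-D3(BJ)/def2-SVP in the gas phase, and then a 24.2 kcal/mol reaction energy in electronic energy between the minima at the two ends of the path at ωB97M-V/def2-TZVP//B3LYP-D3(BJ)/def2-SVP in the gas phase.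

How far does each barrier stand from the one at the level of the geometries? Take the levels in the order used above. For the single point that keeps the basis set, going from B3LYP-D3(BJ)/def2-SVP to B3LYP/def2-SVP//B3LYP-D3(BJ)/def2-SVP, in electronic energy in the gas phase, moves the barrier, counted from the minimum at the reactant end of the path, by 0.0 kcal/mol, which counts as about the same. For the next one, going from B3LYP-D3(BJ)/def2-SVP to M06-2X/def2-TZVP//B3LYP-D3(BJ)/def2-SVP, in electronic energy in the gas phase, moves the barrier, counted from the minimum at the reactant end of the path, by 0.1 kcal/mol, which counts as about the same. And for the last, going from B3LYP-D3(BJ)/def2-SVP to ωB97M-V/def2-TZVP//B3LYP-D3(BJ)/def2-SVP, in electronic energy in the gas phase, lowers the barrier, counted from the minimum at the reactant end of the path, by 1.4 kcal/mol.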